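`COC(=O)[C:7]#[N+:6][N-:1]C.CN(C)C(=O)[C:3]#[N:5]`

Five atoms form the ring in which the bonds of this step change: C7, N6 and N1 from one reactant, C3 and N5 from the other. The one reactant is `COC(=O)[C:7]#[N+:6][N-:1]C`, the other is `CN(C)C(=O)[C:3]#[N:5]`, and the product as drawn is `COC(=O)[c:7]1[n:6][n:1](C)[c:3](C(=O)N(C)C)[n:5]1`. As drawn, from left to right, this step is a 1,3-dipolar cycloaddition of a nitrile imine to a cyano group.

In the nitrile imine, C7 carries the ester group and is drawn with a triple bond to N6. N6 is drawn positive, and N1, which carries the methyl group, is drawn negative. In the other reactant, C3 carries the dimethylamide group and is drawn with a triple bond to N5, the terminal atom of the cyano group. The drawing of the product joins C7 to N5 and N1 to C3, so two bonds form, C7-N5 and N1-C3, and the five atoms close into a ring. No bond is drawn as breaking. The methyl group remains on N1, the ester group on C7 and the dimethylamide group on C3. What follows concerns this one step and these two partners alone, and two matters stay open: the place of the transition state on the path, and the order in which the new bonds change.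

From here on, energies are given in electronic energy at B3LYP-D3(BJ)/def2-SVP in the gas phase and a barrier is counted from the complex of the two partners, unless something else is named. Likewise, the bond orders are of Wiberg's kind, in the IAO basis. The atoms to look at along the path are C7 with N5, and N1 with C3. In the calculation, once 1% of the stretch of the path in which the bonds change lies behind, the electronic energy at B3LYP-D3(BJ)/def2-SVP in the gas phase has come to 10.6 kcal/mol above the complex of the two partners; C7-N5 measures 2.44 Å (bond order 0.08), N1-C3 measures 2.60 Å (0.06).

Where does the transition state lie on this path? The transition state comes at 27% of the stretch of the path in which the bonds change. The calculation assigns this saddle point a 13.8 kcal/mol barrier above the complex of the two partners, in electronic energy at B3LYP-D3(BJ)/def2-SVP in the gas phase. Beside it stands a 15.6 kcal/mol barrier above the complex of the two partners, in electronic energy at ωB97M-V/def2-TZVP//B3LYP-D3(BJ)/def2-SVP in the gas phase.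

In the optimised saddle point, the atoms to read are again C7, N5, N1 and C3. On the computed path, once 27% of the stretch of the path in which the bonds change lies behind, the electronic energy at B3LYP-D3(BJ)/def2-SVP in the gas phase has come to 13.8 kcal/mol above the complex of the two partners; C7-N5 measures 2.09 Å (bond order 0.28), N1-C3 measures 2.37 Å (0.16).

At 27% of that stretch the path is not yet at its end: the energy there lies 90.0 kcal/mol above the minimum at the product end of the path. The step has a reaction energy of -76.2 kcal/mol between the minima at the two ends of the path, in electronic energy at B3LYP-D3(BJ)/def2-SVP in the gas phase.

Do C7-N5 and N1-C3 change together or one after the other? Along the path C7-N5 changes before N1-C3. In figures, C7-N5 reaches half of its change at 48% of the stretch of the path in which the bonds change, and N1-C3 reaches half of its change at 68% of that stretch.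

Is the transition state early or late? Judged by how far the bond changes have come at the transition state, 17% on average (under 40% early, over 60% late), the transition state is early; the per cent of the stretch says where it lies on the way, which is another measure. Along the path the bonds change in one stage.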